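`CN(C)C(=O)[C:9]1=[CH:6][C@@H:5](C)[O:4]1>>CN(C)C(=O)[C:9](/[CH:6]=[CH:5]/C)=[O:4]`

`C[C@@H:5]1[CH:6]=[C:9](c2ccccc2)[O:4]1>>C/[CH:5]=[CH:6]/[C:9](c1ccccc1)=[O:4]`

The two reactions shown share their class: either one, taken from left to right as drawn, is a four-electron ring opening of a 2H-oxete.

One group separates the two reactions: the dimethylcarbamoyl member carries a dimethylcarbamoyl group on C9, and the phenyl member carries a phenyl ring there. On the left-hand side of each reaction stands a four-membered ring made of O4, C5, C6 and C9, with a carbon-carbon double bond between C6 and C9 and a methyl group on C5. On the right-hand side the ring is gone, and an open chain stands in its place: a ketone at C9, joined through C6 to an alkene drawn trans, with the methyl group at its far end. The changes are the same in both members. The O4-C5 bond breaks. The O4-C9 bond rises to a double bond. The C6-C5 bond rises to a double bond. The C9-C6 bond drops to a single bond. The changed group is bonded to C9 on both sides, and C9 is an atom whose bonds change: on the left-hand side it is a ring carbon of the alkene, and on the right-hand side it is the carbonyl carbon.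

Structures are not part of the comparison: reactants and products are those optimised at B3LYP-D3(BJ)/def2-SVP for both levels; lower means more negative or less positive, and a lower member is named only where the two differ by more than 1.0 kcal/mol; neither the kind of energy nor the medium changes: each number is an electronic reaction energy in the gas phase; either member's reaction energy is a difference between the reactant and the product, each at its lowest located minimum: right-hand side less left-hand side.

Taken at B3LYP/def2-SVP, the reaction energy is -27.1 kcal/mol in the dimethylcarbamoyl member's case and -25.8 kcal/mol in the phenyl member's: the dimethylcarbamoyl member is lower in reaction energy by 1.3 kcal/mol.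

The dimethylcarbamoyl member's reaction energy at B3LYP-D3(BJ)/def2-SVP amounts to -27.5 kcal/mol, the phenyl member's to -26.4 kcal/mol; the two differ by 1.1 kcal/mol, with the dimethylcarbamoyl member the lower.

The phenyl member's reaction energy less the dimethylcarbamoyl member's equals the energy of an exchange on paper, in which the phenyl member's reaction runs forwards and the dimethylcarbamoyl member's backwards.

The step from B3LYP/def2-SVP to B3LYP-D3(BJ)/def2-SVP changes the reaction energy of the dimethylcarbamoyl member by -0.4 kcal/mol and that of the phenyl member by -0.6 kcal/mol; the difference was +1.3 kcal/mol and becomes +1.1 kcal/mol: a change of 0.2 kcal/mol.

The count for this class covers 368 pairs built from 264 reactions: a pair's difference changes by a median of 0.3 kcal/mol, against 0.6 kcal/mol for a reaction energy alone, both as sizes; in eight pairs out of ten the change is 0.6 kcal/mol or less; 310 pairs can be ranked at B3LYP/def2-SVP, and at B3LYP-D3(BJ)/def2-SVP the ranking is unchanged in 297, reversed in none and lost, as too close, in 13; that count includes this pair.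

For a pair of the class that was not counted, estimate the difference at B3LYP-D3(BJ)/def2-SVP by the one at B3LYP/def2-SVP; eight times out of ten the two lie within 0.6 kcal/mol; the lower member stays the lower in 297 of 310 pairs that can be ranked; one reaction energy alone shifts by 0.6 kcal/mol in the median, at least double the 0.3 kcal/mol of a difference; agreement between the two settings is counted; the accuracy of either level is a separate matter.

For this pair the rule is off by 0.2 kcal/mol, a miss within the 0.6 kcal/mol that covers eight pairs in ten; at B3LYP/def2-SVP as at B3LYP-D3(BJ)/def2-SVP, the lower reaction energy belongs to the dimethylcarbamoyl member.

How often such an estimate holds was counted on some computed cases of the class; for further cases it may hold less often.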